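The 2-methoxyphenyl member is `C[CH2:4][OH:8].COc1ccccc1[C:7](C(F)F)=[O:6]>>C[CH:4]=[O:8].COc1ccccc1[C@H:7](C(F)F)[OH:6]`, and the 1,3-dioxolan-2-yl member is `C[CH2:4][OH:8].FC(F)[C:7](C1OCCO1)=[O:6]>>C[CH:4]=[O:8].FC(F)[C@@H:7](C1OCCO1)[OH:6]`. The two reactions drawn here belong to one class: read from left to right, each is an uncatalysed transfer of two hydrogens from an alcohol to a carbonyl group.

The single change between the two structures is the group on C7, which is a 2-methoxyphenyl group in the 2-methoxyphenyl member and a 1,3-dioxolan-2-yl group in the 1,3-dioxolan-2-yl member. This group is bonded directly to C7, an atom that gains a bond in the reaction. In the 2-methoxyphenyl member, C7 is attached to a benzene ring carbon, and the adjacent ring carbon carries a methoxy group. The dioxolane ring has five members: three carbons and two oxygens. In the 1,3-dioxolan-2-yl member, the carbon between the two ring oxygens is the atom attached to C7.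

Ethanol is the alcohol in both members: C4 carries a methyl group and H4, and O8 carries H8. Each ketone has a double bond between C7 and O6, and a difluoromethyl group also stands on C7. In both members, H4-C4 breaks and H4-C7 forms. O8-H8 breaks and H8-O6 forms. C4-O8 rises to a double bond, and C7-O6 drops to a single bond. The products are acetaldehyde, with C4 as its carbonyl carbon and O8 as its carbonyl oxygen, and a secondary alcohol. In that alcohol, C7 bears the former H4, the difluoromethyl group, the varied group and a hydroxyl group made up of O6 and the former H8.

Both levels use one set of geometries, optimised at B3LYP-D3(BJ)/def2-SVP; the barriers are given in electronic energy, in the gas phase; for either member a barrier is the height above the separated molecules; at 1.0 kcal/mol or less a gap counts as too close to call. The 2-methoxyphenyl member's barrier stands at 24.0 kcal/mol and the 1,3-dioxolan-2-yl member's at 18.6 kcal/mol at M06-2X/def2-TZVP: the two lie 5.4 kcal/mol apart, and the 1,3-dioxolan-2-yl member has the lower barrier. At ωB97M-V/def2-TZVP one finds a barrier of 24.6 kcal/mol for the 2-methoxyphenyl member and of 19.8 kcal/mol for the 1,3-dioxolan-2-yl member; the 1,3-dioxolan-2-yl member's is the lower by 4.8 kcal/mol. Set against M06-2X/def2-TZVP, ωB97M-V/def2-TZVP moves the 2-methoxyphenyl member's barrier by +0.6 kcal/mol and the 1,3-dioxolan-2-yl member's by +1.2 kcal/mol; taken as the 1,3-dioxolan-2-yl member's barrier less the 2-methoxyphenyl member's, the gap is -5.4 kcal/mol at M06-2X/def2-TZVP and -4.8 kcal/mol at ωB97M-V/def2-TZVP, a move of 0.6 kcal/mol. Among 250 counted pairs that 226 reactions of the class form, by size, the median move is 1.3 kcal/mol for a barrier and 0.2 kcal/mol for a gap, and eight gaps of ten move by 0.3 kcal/mol or less; 124 of the pairs have a gap that is called at M06-2X/def2-TZVP: at ωB97M-V/def2-TZVP the order is kept in 112 of these, turned round in none and too close to call in 12; this pair is one of those counted. As for a further pair of this class, the gap at ωB97M-V/def2-TZVP is estimated as the gap at M06-2X/def2-TZVP, plus or minus 0.3 kcal/mol in eight cases of ten; the barriers themselves move at least twice as far: 1.3 kcal/mol in the median against 0.2 kcal/mol; what is counted is what the change of level does to a pair's gap, not the error of either level. For this pair the gap's move is 0.6 kcal/mol: beyond the 0.3 kcal/mol that covers eight cases of ten; the pair's order holds: the 1,3-dioxolan-2-yl member has the lower barrier at M06-2X/def2-TZVP and at ωB97M-V/def2-TZVP.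

How often such an estimate holds was counted on some computed cases of the class; for further cases it may hold less often.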